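Let us begin with what is on the board. We draw `Cl[C:6]1=[CH:5]C[CH:8]=[CH:7]1`, a five-membered ring with a chlorine on C6. C6 is bonded to C5 and to C7, and the two diene ends are C5 and C8, joined through the ring's methylene carbon. C5 stands right next to the chlorine-bearing carbon, while C8 has C7 beside it, a ring carbon with one hydrogen. The partner is `C/[N:1]=[CH:9]/c1ccccc1Cl`: N1 carries a methyl group, and C9 carries a hydrogen and a phenyl ring with a chlorine next to the point of attachment.

Now the fork. Each end of that double bond has to find a diene end, and there are two ways to pair them. In the meta pairing, drawn as `Cl[C:6]1=[CH:5]C[CH:8]=[CH:7]1.C/[N:1]=[CH:9]/c1ccccc1Cl>>C[N:1]1[C@@H:8]2C[C@@H:5]([C:6](Cl)=[CH:7]2)[C@@H:9]1c1ccccc1Cl`, C5-C9 forms and C8-N1 forms. In the para pairing, drawn as `Cl[C:6]1=[CH:5]C[CH:8]=[CH:7]1.C/[N:1]=[CH:9]/c1ccccc1Cl>>C[N:1]1[C@H:5]2C[C@H:8]([CH:7]=[C:6]2Cl)[C@H:9]1c1ccccc1Cl`, C8-C9 forms and C5-N1 forms. Either way, C6-C7 rises to a double bond and C5-C6, C7-C8 and C9-N1 drop to single bonds, and the reacting atoms form a ring of six atoms at the transition state. Each pairing then goes under two names, exo and endo, with the same bonds made under both. That leaves four paths from one pair of molecules: exo meta, endo meta, exo para and endo para.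

Three questions go on the board. How far have the two new bonds come at each transition state? How high is each barrier? And how do the products compare?

We take the bonds one path at a time, and we agree on terms before we do: bond orders are Wiberg bond orders in the IAO basis and charges are IAO charges, at B3LYP-D3(BJ)/def2-SVP. We begin with the meta pairing: C5-C9 stands at 42% of its change in bond order at the transition state of the exo meta path, and C8-N1 stands at 48% of its change in bond order. We stay with that pairing under its other name: C5-C9 stands at 34% of its change in bond order at the transition state of the endo meta path, and C8-N1 stands at 55% of its change in bond order. Over to the para pairing: C8-C9 stands at 39% of its change in bond order at the transition state of the exo para path, and C5-N1 stands at 49% of its change in bond order. Under its other name we find that C8-C9 stands at 37% of its change in bond order at the transition state of the endo para path, and C5-N1 stands at 52% of its change in bond order.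

Now the heights, and a convention for them: unless something else is named, barriers are counted from the separated molecules and given in electronic energy, in the gas phase, at ωB97M-V/def2-TZVP//B3LYP-D3(BJ)/def2-SVP. Setting the four paths side by side, we have them in rising order of the barrier in electronic energy above the separated molecules at ωB97M-V/def2-TZVP//B3LYP-D3(BJ)/def2-SVP in the gas phase: the exo meta path, 20.3 kcal/mol, and the exo para path, 21.1 kcal/mol, about the same; the endo meta path, 22.3 kcal/mol; the endo para path, 23.7 kcal/mol. Let us look at the two exo paths: the barrier in electronic energy above the separated molecules at ωB97M-V/def2-TZVP//B3LYP-D3(BJ)/def2-SVP in the gas phase of the exo meta path and that of the exo para path lie 0.8 kcal/mol apart, which counts as about the same. On meta against para under the exo name, the exo meta path and the exo para path lie too close to name a winner. Next we hold exo against endo within the meta pairing: the barrier in electronic energy above the separated molecules at ωB97M-V/def2-TZVP//B3LYP-D3(BJ)/def2-SVP in the gas phase of the exo meta path lies 2.0 kcal/mol below that of the endo meta path. The remaining comparison on the board is this one: the barrier in electronic energy above the separated molecules at ωB97M-V/def2-TZVP//B3LYP-D3(BJ)/def2-SVP in the gas phase of the exo meta path lies 3.4 kcal/mol below that of the endo para path.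

What can we say of the transition states themselves? As to where each stands on its path, the transition state is central in all four paths. Is one new bond ahead of the other anywhere? On that, at the transition state of the endo meta path, C8-N1 is further along than C5-C9. N1 takes a new carbon partner on every path, and we look at its charge. The meta pairing has N1 with a charge of -0.29 e at the transition state of the exo meta path and N1 with a charge of -0.26 e at the transition state of the endo meta path. The para pairing has N1 with a charge of -0.27 e at the transition state of the exo para path and N1 with a charge of -0.27 e at the transition state of the endo para path.

We turn at the end to the products, which stand in rising order of the reaction energy in electronic energy between the separate, relaxed molecules of the two sides at ωB97M-V/def2-TZVP//B3LYP-D3(BJ)/def2-SVP in the gas phase: the exo para path, -20.1 kcal/mol, and the exo meta path, -19.7 kcal/mol, about the same; the endo meta path, -18.0 kcal/mol, and the endo para path, -17.8 kcal/mol, about the same. Does the reaction energy go along with the barrier here?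

Among the four paths, in every pair that differs in both, the lower barrier in electronic energy above the separated molecules at ωB97M-V/def2-TZVP//B3LYP-D3(BJ)/def2-SVP in the gas phase goes with the lower reaction energy between the separate, relaxed molecules of the two sides; in one further pair the barrier differs though the reaction energy does not.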